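A: The step as drawn is `CS[C:5](=[S:4])[O:7][CH2:6][CH2:8]c1ccoc1>>CS[C:5]([SH:4])=[O:7].c1cc([CH:8]=[CH2:6])co1`. C5 carries the methylthio group, the thione sulfur S4 and the oxygen O7. O7 is joined to the methylene carbon C6, and next door C8 carries the furan ring and the hydrogen H8.

B: What has to change?

A: H8-S4 forms, while H8-C8 and C6-O7 break. C8-C6 rises to a double bond, O7-C5 rises to a double bond, and C5-S4 drops to a single bond. At the transition state the reacting atoms form a ring of six atoms.

As drawn, from left to right, this step is a Chugaev elimination.

B: What would a forecaster make of those groups before any calculation?

A: The forecaster reasoned that S4 would act as a soft, polarizable base toward H8. It reasoned that the methylthio group would keep that sulfur nucleophilic. The forecaster expected the furan ring on C8 to donate into the developing C8-C6 double bond and to stabilize the transition state. One would then expect a barrier below that of an unactivated primary case.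

B: And the overall energy?

A: The forecaster judged that the new C8-C6 pi bond and the H8-S4 bond would only partly repay the lost C6-O7 and H8-C8 bonds. It expected the much stronger carbonyl and the furan-conjugated alkene to help. The electronic energy should then end uphill.

B: How high is the saddle point?

A: Energies are given in electronic energy at ωB97M-V/def2-TZVP//B3LYP-D3(BJ)/def2-SVP in the gas phase, unless something else is named, and a barrier is counted from the reactant at its lowest located minimum. The calculation gives a 44.4 kcal/mol barrier in electronic energy above the reactant at its lowest located minimum at ωB97M-V/def2-TZVP//B3LYP-D3(BJ)/def2-SVP in the gas phase.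

The blind forecast of 34.0 kcal/mol for the barrier in electronic energy above the reactant at its lowest located minimum at ωB97M-V/def2-TZVP//B3LYP-D3(BJ)/def2-SVP in the gas phase was 10.4 kcal/mol too low.

B: Is the reactant end of the path a starting point of its own?

A: It is, and the path has a 44.4 kcal/mol barrier in electronic energy above the minimum at the reactant end of the path at ωB97M-V/def2-TZVP//B3LYP-D3(BJ)/def2-SVP in the gas phase.

B: What happens with the same geometries at other levels?

A: Keeping the structures of the saddle point and of the minima on both sides as B3LYP-D3(BJ)/def2-SVP gave them, the barrier in electronic energy above the reactant at its lowest located minimum in the gas phase is 38.9 kcal/mol at B3LYP-D3(BJ)/def2-SVP, 40.4 kcal/mol at B3LYP-D3(BJ)/6-31G(d), 42.5 kcal/mol at ωB97X-D/6-311+G(d,p) and 44.4 kcal/mol at ωB97M-V/def2-TZVP.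

B: And the shifts against the level of the geometry?

A: Set against B3LYP-D3(BJ)/def2-SVP, B3LYP-D3(BJ)/6-31G(d)//B3LYP-D3(BJ)/def2-SVP raises the barrier, counted from the reactant at its lowest located minimum, by 1.5 kcal/mol, both in electronic energy in the gas phase. The second comparison runs like this: set against B3LYP-D3(BJ)/def2-SVP, ωB97X-D/6-311+G(d,p)//B3LYP-D3(BJ)/def2-SVP raises the barrier, counted from the reactant at its lowest located minimum, by 3.6 kcal/mol, both in electronic energy in the gas phase.

B: Now the continuum media.

A: Going from the gas phase to a conductor-like polarizable continuum model of acetonitrile at B3LYP-D3(BJ)/def2-SVP, in electronic energy, lowers the barrier, counted from the reactant at its lowest located minimum, by 1.7 kcal/mol. With the second model, going from the gas phase to the SMD (solvation model based on density) continuum model of acetonitrile at B3LYP-D3(BJ)/def2-SVP, in electronic energy, lowers the barrier, counted from the reactant at its lowest located minimum, by 1.5 kcal/mol.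

B: And the remaining medium?

A: Going from the gas phase to a conductor-like polarizable continuum model of toluene at B3LYP-D3(BJ)/def2-SVP, in electronic energy, moves the barrier, counted from the reactant at its lowest located minimum, by 0.9 kcal/mol, which counts as about the same. Likewise, going from the gas phase to the SMD (solvation model based on density) continuum model of toluene at B3LYP-D3(BJ)/def2-SVP, in electronic energy, moves the barrier, counted from the reactant at its lowest located minimum, by 0.6 kcal/mol, which counts as about the same.

B: Where does the step lead?

A: The path ends with a reaction energy in electronic energy between the minima at the two ends of the path at ωB97M-V/def2-TZVP//B3LYP-D3(BJ)/def2-SVP in the gas phase that comes to 5.7 kcal/mol. It also shows a reaction energy in electronic energy between the minima at the two ends of the path at B3LYP-D3(BJ)/def2-SVP in the gas phase that comes to 5.0 kcal/mol.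

B: And the two products once apart?

A: The calculation has a reaction energy in electronic energy between the separate, relaxed molecules of the two sides at ωB97M-V/def2-TZVP//B3LYP-D3(BJ)/def2-SVP in the gas phase that comes to 10.8 kcal/mol. The blind forecast of 6.0 kcal/mol for the reaction energy in electronic energy between the separate, relaxed molecules of the two sides at ωB97M-V/def2-TZVP//B3LYP-D3(BJ)/def2-SVP in the gas phase was 4.8 kcal/mol too low.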